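What sits on and next to the atoms that react? In `C[C:1]1=[C:8](F)[C:3](=[O:2])[C:5](=[O:4])[O:10]1` a ring of five atoms runs C1, C8, C3, C5, O10 and closes back on C1. C1 carries a methyl group and is double-bonded to C8, and C8 carries the fluorine. C3 and C5 are neighbouring carbonyl carbons, with O2 on C3 and O4 on C5. The ring oxygen O10 links C5 to C1. C5 has three neighbours: C3, O4 and O10.

What is asked of this ring? The reaction as drawn is `C[C:1]1=[C:8](F)[C:3](=[O:2])[C:5](=[O:4])[O:10]1>>C[C:1]([C:8](F)=[C:3]=[O:2])=[O:10].[C-:5]#[O+:4]`. One ring stands on the left; an open chain and a molecule of carbon monoxide stand on the right.

Which bonds must go? C5 leaves with O4 as carbon monoxide, so its other two bonds are lost: O10-C5 breaks and C5-C3 breaks. No bond forms between atoms that were apart in the ring.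

What becomes of the atoms left behind? O10 keeps C1 as its one partner, and O10-C1 rises to a double bond. The methyl group stays on C1, so this end of the chain is an acetyl group. C8-C1 drops to a single bond. C3-C8 rises to a double bond, and the fluorine stays on C8. C3-O2 is drawn double on both sides. The open chain is a ketene, with the fluorine and the acetyl group on C8. In the departing fragment, C5-O4 rises to a triple bond.

How many steps does the path take? All of these changes belong to the same step, with one saddle point between the ring and the fragments. What barrier does this step carry?

No structure was relaxed in a solvent: each number there rests on single points at the gas-phase geometries and is set against the gas phase; energies are electronic, at B3LYP-D3(BJ)/def2-SVP, the barrier counted from the minimum at the reactant end of the path; 0.5 kcal/mol or less counts as about the same. The calculation finds a barrier of 31.5 kcal/mol in the gas phase.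

For acetonitrile, the conductor-like model raises the barrier by 3.7 kcal/mol; SMD raises it by 5.2 kcal/mol. For toluene, the conductor-like model raises the barrier by 2.0 kcal/mol; SMD raises it by 3.2 kcal/mol. Acetonitrile leaves the barrier 1.7 kcal/mol above where toluene leaves it, both in the conductor-like model.

By charge is meant the IAO charge. The labelled atoms are the ring atoms C1, C8, C3, C5 and O10 and the carbonyl oxygens O2 and O4; at them O10-C5 and C5-C3 break, O10-C1 rises to a double bond, C3-C8 rises to a double bond, C8-C1 drops to a single bond, C5-O4 rises to a triple bond, and C3-O2 stands double as drawn on both sides. The labelled atoms bear 0.20 e less charge, whatever its sign, at the transition state than at the reactant end of the path. Of every 100 steps computed alike whose labelled atoms bear over 0.10 e less charge, signs aside, at the transition state, acetonitrile in the conductor-like model lowers the barrier in 31, leaves it about the same in 35 and raises it in 34: this step is one of the 34 with the higher barrier; in SMD acetonitrile raises this step's barrier.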